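To the forecaster, the first thought on seeing the two structures was that a three-atom unit would add across a triple bond in a single event and close a five-membered ring. The drawn structures allow that much to be read directly. To fix the names, partner A is `[CH:2]#[N+:4][NH-:3]`, which bears C2, N3 and N4, and partner B is `C[C:6]#[C:7]C#N`, which bears C6 and C7. In partner B, C6 bears the methyl group and C7 bears the cyano group. C2-C7 forms and N3-C6 forms, and the reacting atoms C2, N4, N3, C6 and C7 make up the ring of the product `Cc1[nH]ncc1C#N`.

The forecaster reasoned that the addition would trade two pi bonds for two sigma bonds and would release much energy. It reasoned that the transition state should therefore come early on the path, with long forming bonds and both partners still close to their starting geometries. On the two distances, the forecaster argued that the carbon end of the three-atom unit would carry the larger coefficient in its occupied frontier orbital. The carbon-carbon contact was therefore expected to be the shorter of the two at the saddle point. The forecaster thought that the contact from nitrogen to the methyl-bearing carbon would be the longer one, since lone-pair repulsion and the methyl group should keep that end apart. For the barrier, the forecaster held that the cyano group would pull down the unoccupied orbital of the alkyne and that the unsubstituted three-atom unit would be reactive. A low climb was expected on that reasoning.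

Geometry comes before energy in the calculation as well. The located saddle point has a single imaginary frequency of 397i cm-1, and it shows C2-C7 at 2.39 Å and N3-C6 at 2.28 Å at the transition state. For reference, the ring once closed has C2-C7 measuring 1.43 Å at the product end of the path and N3-C6 measuring 1.36 Å. How much bonding these distances carry needs a definition: bond orders are Wiberg bond orders in the IAO basis and charges are IAO charges, at B3LYP-D3(BJ)/def2-SVP. On that scale the bond order of C2-C7 at the transition state, 0.20, and that of N3-C6, 0.24, are about the same. As a measure of advance, the two forming bonds have made 17% of their change in bond order on average at the transition state. The calculation further gives a synchronicity of 0.92 at the transition state, and the path runs in one stage.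

The frontier orbitals of the separate partners come next. The calculation finds that the gap from the HOMO of partner A to the LUMO of partner B at B3LYP-D3(BJ)/def2-SVP, 5.3 eV, is smaller than the gap from the HOMO of partner B to the LUMO of partner A at B3LYP-D3(BJ)/def2-SVP, 7.3 eV. At the saddle point itself, partner A has given up 0.11 e of charge at the transition state.

The energies need their convention stated once: energies are given in electronic energy at ωB97M-V/def2-TZVP//B3LYP-D3(BJ)/def2-SVP in the gas phase, unless something else is named, and a barrier is counted from the separated molecules. The calculation gives a barrier of 7.5 kcal/mol in electronic energy above the separated molecules at ωB97M-V/def2-TZVP//B3LYP-D3(BJ)/def2-SVP in the gas phase. For the whole step it gives a reaction energy of -113.0 kcal/mol in electronic energy between the separate, relaxed molecules of the two sides at ωB97M-V/def2-TZVP//B3LYP-D3(BJ)/def2-SVP in the gas phase.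

The verdicts can now be taken item by item, each for this one case only. On the place of the saddle point along the path, the blind forecast that the transition state would be early holds: the saddle point is early. On the carbon-carbon distance, the blind forecast of 2.20 Å for C2-C7 at the transition state came out 0.19 Å too short. On the nitrogen-carbon distance, the forecast of 2.45 Å for N3-C6 came out 0.17 Å too long. On the energy, the blind forecast of 12.0 kcal/mol for the barrier in electronic energy above the separated molecules at ωB97M-V/def2-TZVP//B3LYP-D3(BJ)/def2-SVP in the gas phase came out 4.5 kcal/mol too high.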